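Look at what sits where in the step in front of you: `Fc1cccc([C@:2]23O[C@H:3]([CH:6]=[CH:9]2)[C:1](C(F)(F)F)=[C:5]3C(F)(F)F)c1>>Fc1cccc(-[c:2]2o[cH:3][c:1](C(F)(F)F)[c:5]2C(F)(F)F)c1.[CH:9]#[CH:6]`. C2 carries a fluorophenyl ring and C3 a single hydrogen, and an oxygen bridges these two carbons. C5 stands next to C2 and C1 next to C3, and each of them carries a trifluoromethyl group. C6 and C9 carry only hydrogen. Which bonds go? C2-C9 and C3-C6 break, which frees the pair C6 and C9 as acetylene.

As drawn, from left to right, this step is a retro-Diels-Alder loss of an alkyne from a 7-oxanorbornadiene to a furan.

What should this cost? The forecaster reasoned that the new furan ring would be the main driving force. It thought that breaking two carbon-carbon sigma bonds would stand against that. It concluded that the fragmentation would be uphill in electronic energy. The forecaster expected a concerted passage over the saddle point. It reasoned that the weak oxygen bridge would ease the climb. It argued that the trifluoromethyl groups should loosen the bonds to the leaving bridge.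

Now you need a convention. Unless something else is named, an energy here is an electronic energy at ωB97M-V/def2-TZVP on geometries from B3LYP-D3(BJ)/def2-SVP in the gas phase, and a barrier is counted from the reactant at its lowest located minimum.

So how high is the saddle point? The calculation gives a 39.8 kcal/mol barrier in electronic energy above the reactant at its lowest located minimum at ωB97M-V/def2-TZVP//B3LYP-D3(BJ)/def2-SVP in the gas phase. The blind forecast of 32.0 kcal/mol for the barrier in electronic energy above the reactant at its lowest located minimum at ωB97M-V/def2-TZVP//B3LYP-D3(BJ)/def2-SVP in the gas phase lies 7.8 kcal/mol under the calculated value.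

Now walk through the kinds of energy, starting from that bare electronic value. With zero-point energy included, you reach a 36.9 kcal/mol barrier in electronic energy with zero-point energy above the reactant at its lowest located minimum at ωB97M-V/def2-TZVP//B3LYP-D3(BJ)/def2-SVP in the gas phase. Enthalpy comes next, with a 37.4 kcal/mol barrier in enthalpy above the reactant at its lowest located minimum at ωB97M-V/def2-TZVP//B3LYP-D3(BJ)/def2-SVP in the gas phase. The step to free energy brings a 37.2 kcal/mol barrier in free energy (harmonic, 1 atm) above the reactant at its lowest located minimum at ωB97M-V/def2-TZVP//B3LYP-D3(BJ)/def2-SVP in the gas phase.

What about the soft vibrations? The treatment of low modes after Grimme gives each vibration an entropy between that of a harmonic oscillator and that of a free rotor, closer to the rotor the softer the vibration, while zero-point energy and enthalpy stay harmonic. Applied here, it gives a 36.7 kcal/mol barrier in free energy (low modes after Grimme, 1 atm) above the reactant at its lowest located minimum at ωB97M-V/def2-TZVP//B3LYP-D3(BJ)/def2-SVP in the gas phase.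

And the standard state? Switching it, you read a 37.2 kcal/mol barrier in free energy (harmonic, 1 M) above the reactant at its lowest located minimum at ωB97M-V/def2-TZVP//B3LYP-D3(BJ)/def2-SVP in the gas phase. Its partner with the Grimme treatment is a 36.7 kcal/mol barrier in free energy (low modes after Grimme, 1 M) above the reactant at its lowest located minimum at ωB97M-V/def2-TZVP//B3LYP-D3(BJ)/def2-SVP in the gas phase.

From where else can you count? The minimum at the reactant end of the path is a starting point of its own, and from it you have a 39.7 kcal/mol barrier in electronic energy above the minimum at the reactant end of the path at ωB97M-V/def2-TZVP//B3LYP-D3(BJ)/def2-SVP in the gas phase.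

Where does the step lead? The path closes with a reaction energy in electronic energy between the minima at the two ends of the path at ωB97M-V/def2-TZVP//B3LYP-D3(BJ)/def2-SVP in the gas phase that comes to 10.2 kcal/mol. You also have a reaction energy in electronic energy between the minima at the two ends of the path at B3LYP-D3(BJ)/def2-SVP in the gas phase that comes to 6.5 kcal/mol. The separated products show a reaction energy in electronic energy between the separate, relaxed molecules of the two sides at ωB97M-V/def2-TZVP//B3LYP-D3(BJ)/def2-SVP in the gas phase that comes to 14.6 kcal/mol. The blind forecast of 8.0 kcal/mol for the reaction energy in electronic energy between the separate, relaxed molecules of the two sides at ωB97M-V/def2-TZVP//B3LYP-D3(BJ)/def2-SVP in the gas phase lies 6.6 kcal/mol under the calculated value.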